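A forecaster was given the structures, the bonds that change, the level, the medium and the question, and it was given no number of the calculation. The reaction as drawn is `CC(=O)[N-:3]/[N+:5](C)=[N:2]/C.C[C:8]#[C:7]Br>>CC(=O)[N:3]1[N:5](C)[N:2](C)[C:8](C)=[C:7]1Br`. As drawn, from left to right, this step is a 1,3-dipolar cycloaddition of an azimine to an alkyne. Partner A is `C/[N:2]=[N+:5](\C)[N-:3]C(C)=O`, which bears N2, N3 and N5, and partner B is `C[C:8]#[C:7]Br`, which bears C7 and C8. In partner A three nitrogen atoms form a chain. N3 stands at one end, carries the acetyl group and bears the formal negative charge. N5 stands in the middle, carries a methyl group and bears the formal positive charge. N2 stands at the other end, carries a methyl group and is joined to N5 by a double bond as drawn. In partner B a triple bond joins C7 and C8. C7 carries the bromine atom and C8 carries a methyl group. Two bonds must form, N2-C8 and N3-C7, and these close a ring of five atoms in the product, made up of N2, N5, N3, C7 and C8. As drawn, C8-C7 drops to a double bond and N2-N5 drops to a single bond.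

From these structures alone the forecaster reasoned that bromine should polarise the alkyne and leave C7 the more electron-poor end. It reasoned that the acetyl group should temper N3, but that the meeting of N3 with the halogen-bearing carbon should still be the charge-matched contact. The forecaster expected N3-C7 to be the more advanced of the two forming bonds at the transition state and N2-C8 to trail it. The forecaster argued that bending the alkyne and distorting partner A would cost energy, and that the orbital match would repay part of that cost. The forecaster judged the barrier from that balance. The forecaster pictured both forming bonds as still long and the alkyne as only partly bent at the transition state. It thought the ring closure should release a great deal of energy. From these two points the forecaster concluded that the transition state should be central.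

The calculation locates the saddle point with a single imaginary frequency of 317i cm-1. N2-C8 makes up 50% of the stretching of the two forming bonds in the imaginary mode, and N3-C7 makes up 50% of the stretching of the two forming bonds in the imaginary mode. Turning to the contact at the methyl-bearing carbon, the optimised structure has N2-C8 at 2.20 Å at the transition state. The forecast of 2.35 Å for N2-C8 is 0.15 Å longer than the calculated value and counts as a hit. At the bromine-bearing carbon the structure has N3-C7 at 2.22 Å. The forecast of 2.15 Å for N3-C7 is 0.07 Å shorter than the calculated value and counts as a hit. Beside these two distances stand N2-C8 at 1.42 Å at the product end of the path and N3-C7 at 1.42 Å.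

The next measure is electronic. Bond orders are Wiberg bond orders in the IAO basis and charges are IAO charges, at B3LYP-D3(BJ)/def2-SVP. The two forming bonds show N2-C8 with a bond order of 0.30 at the transition state and N3-C7 with a bond order of 0.28. The bonds inside the two partners show N2-N5 with a bond order of 1.37, N5-N3 with a bond order of 1.26 and C8-C7 with a bond order of 2.42. Along the path N2-C8 and N3-C7 change together, and along the path the bonds change in one stage. At the transition state, N2-C8 and N3-C7 are about equally far along. In terms of progress, N2-C8 stands at 29% of its change in bond order at the transition state, and N3-C7 stands at 27% of its change in bond order. On average the two forming bonds stand at 28% of their change in bond order. The blind forecast that the transition state would be central does not hold: this is an early transition state.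

Between the two molecules, partner A has given up 0.06 e of charge at the transition state, and partner B has taken up 0.06 e of charge at the transition state. The frontier orbitals of the first molecule are the HOMO of partner A at -6.1 eV at B3LYP-D3(BJ)/def2-SVP and the LUMO of partner A at -1.8 eV at B3LYP-D3(BJ)/def2-SVP. Those of the second are the HOMO of partner B at -6.9 eV at B3LYP-D3(BJ)/def2-SVP and the LUMO of partner B at 0.3 eV at B3LYP-D3(BJ)/def2-SVP. The gap from the HOMO of partner A to the LUMO of partner B at B3LYP-D3(BJ)/def2-SVP, 6.4 eV, is larger than the gap from the HOMO of partner B to the LUMO of partner A at B3LYP-D3(BJ)/def2-SVP, 5.1 eV.

The energies come at the end, and a convention comes with them: barriers are counted from the complex of the two partners; unless something else is named they are given in electronic energy, in the gas phase, at ωB97M-V/def2-TZVP//B3LYP-D3(BJ)/def2-SVP. For the overall change the calculation reports a reaction energy in electronic energy between the minima at the two ends of the path at ωB97M-V/def2-TZVP//B3LYP-D3(BJ)/def2-SVP in the gas phase that comes to -56.7 kcal/mol. Broken into its parts, the 8.5 kcal/mol of electronic energy to distort partner A, the 14.4 kcal/mol of electronic energy to distort partner B and the electronic interaction energy of -14.7 kcal/mol between them add up to the barrier of 8.2 kcal/mol in electronic energy above the separated molecules at B3LYP-D3(BJ)/def2-SVP in the gas phase. The step itself is assigned a barrier in electronic energy above the complex of the two partners at ωB97M-V/def2-TZVP//B3LYP-D3(BJ)/def2-SVP in the gas phase that comes to 20.6 kcal/mol. The blind forecast of 18.0 kcal/mol for the barrier in electronic energy above the complex of the two partners at ωB97M-V/def2-TZVP//B3LYP-D3(BJ)/def2-SVP in the gas phase lies 2.6 kcal/mol under the calculated value.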